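I start with what is drawn. The open chain is `C/[CH:6]=[CH:2]\[C:8](O)=[C:7](N)N`. C6 carries a methyl group and one hydrogen. C2 carries one hydrogen. C8 carries the hydroxyl group. C7 carries two amino groups. Four carbons in a row, with double bonds drawn at the two ends of the chain.

What must happen? C7-C6 forms, and a ring of four atoms closes. C8-C7 drops to a single bond. C2-C6 drops to a single bond. C8-C2 rises to a double bond. The whole event on path 1 is `C/[CH:6]=[CH:2]\[C:8](O)=[C:7](N)N>>C[CH:6]1[C:7](N)(N)[C:8](O)=[CH:2]1`.

Now the two paths. Both paths change these four bonds and no others. Path 1 ends at `C[CH:6]1[CH:2]=[C:8](O)[C:7]1(N)N`, drawn with no handedness at C6. Path 2 ends at `C[C@@H:6]1[CH:2]=[C:8](O)[C:7]1(N)N`, drawn with a definite handedness at C6. Yet the two paths are one and the same reaction, and that reaction gives both enantiomers. Any gap between the paths' numbers comes only from the shapes of the structures computed, not from the hand or stereo mark drawn. I note that C6 is the one stereocentre of the ring, with a methyl group, a hydrogen, C7 and C2 around it. C7 holds two amino groups that are alike.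

What would one expect from the structures alone? The forecaster reasoned that the open chain holds no stereocentre and meets no outside chiral influence. It reasoned that the two senses of closure should then be mirror images of one another. Mirror-image transition states should have one and the same electronic energy, and both climbs would be counted from one and the same starting minimum. The forecaster thought that any gap could come only from numerical noise or from slightly different arrangements of the methyl, hydroxyl and amino hydrogens. It expected the two barriers to coincide.

I go to the transition states. In each, the reacting atoms form a ring of four atoms. For path 1 the calculation gives C7-C6 at 2.25 Å at the transition state of path 1. I set the forming bond of the two paths side by side: C7-C6 at the transition state of path 1, 2.25 Å, and that bond at the transition state of path 2, 2.25 Å, are about the same. On where the saddle point lies along the way, the calculation finds that the transition state is central in both paths.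

Now I need energies, and I fix the convention once: energies are given in electronic energy at ωB97M-V/def2-TZVP//B3LYP-D3(BJ)/def2-SVP in the gas phase, unless something else is named, and a barrier is counted from the minimum at the reactant end of the path.

I take the geometry's own level as a start. There the calculation gives a barrier on path 1 of 44.3 kcal/mol in electronic energy above the minimum at the reactant end of the path at B3LYP-D3(BJ)/def2-SVP in the gas phase. For the rival it gives a barrier on path 2 of 44.3 kcal/mol in electronic energy above the minimum at the reactant end of the path at B3LYP-D3(BJ)/def2-SVP in the gas phase.

What does the closure cost from end to end? By the calculation, the reaction energy in electronic energy between the minima at the two ends of the path at ωB97M-V/def2-TZVP//B3LYP-D3(BJ)/def2-SVP in the gas phase on path 1, 9.5 kcal/mol, and that on path 2, 9.5 kcal/mol, are about the same.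

Now the gap between the climbs. The calculation finds that the barrier in electronic energy above the minimum at the reactant end of the path at ωB97M-V/def2-TZVP//B3LYP-D3(BJ)/def2-SVP in the gas phase of path 2 and that of path 1 lie 0.0 kcal/mol apart, which counts as about the same. On the two barriers: the blind forecast that the two barriers would come out about the same holds: the barrier in electronic energy above the minimum at the reactant end of the path at ωB97M-V/def2-TZVP//B3LYP-D3(BJ)/def2-SVP in the gas phase on path 1, 45.5 kcal/mol, and that on path 2, 45.5 kcal/mol, are about the same.

Which path do I pick? By the calculation, path 1 and path 2 lie level, and there is no winner to name, since they are the same reaction.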